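The 3-chlorophenyl member: `Clc1cccc(/[CH:6]=[CH:1]/[CH2:9][B:2](Cl)Cl)c1>>Clc1cccc([C@H:6]([B:2](Cl)Cl)[CH:1]=[CH2:9])c1`

The cyanomethyl member: `N#CC/[CH:6]=[CH:1]/[CH2:9][B:2](Cl)Cl>>N#CC[C@H:6]([CH:1]=[CH2:9])[B:2](Cl)Cl`

The pair shown is made of two reactions of a single class: each time, from left to right as drawn, a 1,3-borotropic shift of an allylboron compound.

One group differs between the two reactions: C6 bears a 3-chlorophenyl ring in the 3-chlorophenyl member and a cyanomethyl group in the cyanomethyl member. On the left-hand side of each reaction stands an allylboron compound: a boron atom, B2, carrying two chlorine atoms, is bonded to the methylene carbon C9, C9 to C1, and C1 to C6 by a double bond. On the right-hand side stands its isomer, with B2 bonded to C6, a stereocentre as drawn, and a terminal vinyl group, made of C1 and C9, on that same carbon. The right-hand side has the new bond B2-C6, and B2-C9 is lost. C9-C1 rises to a double bond and C1-C6 drops to a single bond. In both members the changed group is attached directly to C6, an atom whose bonds change. On the left-hand side C6 lies three bonds from B2; on the right-hand side the group shares C6 with B2. Within the group, the chlorine of the 3-chlorophenyl ring stands further off, on the ring carbon meta to the one bonded to C6, and the cyano group of the cyanomethyl group is separated from C6 by one methylene carbon.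

Neither the kind of energy nor the medium changes: each number is an electronic reaction energy in the gas phase; reaction energies are ranked with their signs, the more negative being the lower, and not ranked at 1.0 kcal/mol or less apart; either member's reaction energy is a difference between the reactant and the product, each at its lowest located minimum: right-hand side less left-hand side; the structures of reactants and products were optimised once, at B3LYP-D3(BJ)/def2-SVP, and both levels use them.

At B3LYP-D3(BJ)/def2-SVP, 6.0 kcal/mol is computed as the reaction energy of the 3-chlorophenyl member, 1.7 kcal/mol as that of the cyanomethyl member: a difference of 4.3 kcal/mol, and the cyanomethyl member lies lower.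

The reaction energies at ωB97M-V/def2-TZVP are 4.4 kcal/mol (the 3-chlorophenyl member) and 2.2 kcal/mol (the cyanomethyl member); the two differ by 2.2 kcal/mol, with the cyanomethyl member the lower.

The cyanomethyl member's reaction energy less the 3-chlorophenyl member's equals the energy of an exchange on paper, in which the cyanomethyl member's reaction runs forwards and the 3-chlorophenyl member's backwards.

As the level changes, the 3-chlorophenyl member's reaction energy shifts by -1.6 kcal/mol, the cyanomethyl member's by +0.5 kcal/mol; that takes the difference from -4.3 kcal/mol to -2.2 kcal/mol: a change of 2.1 kcal/mol.

For 130 counted pairs from 95 reactions of the class, a pair's difference changes by a median of 1.4 kcal/mol, against 0.8 kcal/mol for a reaction energy alone, both as sizes; in eight pairs out of ten the change is 2.2 kcal/mol or less; a lower member can be named at B3LYP-D3(BJ)/def2-SVP in 105 pairs: at ωB97M-V/def2-TZVP the same member is lower in 97, the other in none, and the call is too close in 8; the pairs counted for the class include this pair.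

If a further pair from the class is to be judged, no correction is applied: the difference at B3LYP-D3(BJ)/def2-SVP is taken over at ωB97M-V/def2-TZVP, and eight times out of ten that misses by 2.2 kcal/mol or less; in 97 of the 105 ranked pairs the lower member stays the same; single reaction energies are shifted no more than differences in this class: 0.8 kcal/mol against 1.4 kcal/mol in the median; the 2.2 kcal/mol reflects how the differences scatter, not how accurate either level is.

This pair: a change of 2.1 kcal/mol in the difference, within the 2.2 kcal/mol that covers eight pairs in ten; the cyanomethyl member stays the lower member, at B3LYP-D3(BJ)/def2-SVP and at ωB97M-V/def2-TZVP.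

How often such an estimate holds was counted on some computed cases of the class; for further cases it may hold less often.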